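`C[CH2:2][NH:4][O:9][N:7]=O`

Three bonds carry this rearrangement, and a fourth responds to them. C2-N7 forms, C2-N4 breaks and O9-N7 breaks. In the reactant `C[CH2:2][NH:4][O:9][N:7]=O` the methylene carbon C2 is attached to N4, N4 to O9, and O9 to the nitrosyl nitrogen N7. The products are `C[CH2:2][N:7]=O`, in which C2 is attached to N7, and `[O:9]=[NH:4]`, in which N4 and O9 leave as a pair; the bond N4-O9, drawn single in the reactant, rises to a double bond in this fragment. The whole change reads `C[CH2:2][NH:4][O:9][N:7]=O>>C[CH2:2][N:7]=O.[O:9]=[NH:4]`. The four atoms C2, N4, O9 and N7 stand in a row in the chain, and at the transition state the reacting atoms form a ring of four atoms.

The drawn structures leave several matters open. Where on the path does the transition state lie? Does the cleavage of O9-N7 run alongside the making of C2-N7, or is there a sequence? How high is the barrier, and how does its value depend on the level at which the energy is evaluated?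

Two conventions are needed for what comes next. On the energies: unless something else is named, an energy here is an electronic energy at B3LYP-D3(BJ)/def2-SVP in the gas phase, and a barrier is counted from the minimum at the reactant end of the path. On the bonding, the bond orders are of Wiberg's kind, in the IAO basis.

The place to begin is the reactant end, where the quantities of interest are the distance between C2 and N7 across the chain and the state of the two bonds that are to be given up. There, at 1% of the stretch of the path in which the bonds change the electronic energy at B3LYP-D3(BJ)/def2-SVP in the gas phase is 6.1 kcal/mol above the minimum at the reactant end of the path, with C2-N7 at 2.95 Å (bond order 0.01), C2-N4 at 1.47 Å (0.99), O9-N7 at 1.52 Å (0.92).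

The next thing to look at is the position of the saddle point within the stretch. The calculation finds that the transition state lies at 67% of the stretch of the path in which the bonds change, and judged by how far the bond changes have come, the transition state is central.

As for the sequence of the oxygen-nitrogen cleavage and the carbon-nitrogen bond formation, along the path O9-N7 changes before C2-N7. Each of these two bonds has a computed midpoint: O9-N7 reaches half of its change at 47% of the stretch of the path in which the bonds change, whereas C2-N7 reaches half of its change at 73% of that stretch. For the third bond, C2-N4 reaches half of its change at 62% of that stretch.

What remains on the geometric side is the product end, where the question is how the new attachment of C2 to N7 stands and what is left of the links from C2 to N4 and from O9 to N7. In the computed path, at 98% of the stretch of the path in which the bonds change the electronic energy at B3LYP-D3(BJ)/def2-SVP in the gas phase is 47.8 kcal/mol above the minimum at the reactant end of the path, with C2-N7 at 1.72 Å (bond order 0.82), C2-N4 at 2.57 Å (0.04), O9-N7 at 2.25 Å (0.09).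

The height of the climb is the last matter. The path itself has a barrier in electronic energy above the minimum at the reactant end of the path at B3LYP-D3(BJ)/def2-SVP in the gas phase that comes to 67.3 kcal/mol. A single-point evaluation on the same geometries yields a barrier in electronic energy above the minimum at the reactant end of the path at ωB97M-V/def2-TZVP//B3LYP-D3(BJ)/def2-SVP in the gas phase that comes to 74.7 kcal/mol.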